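What has to be known first is what stands on the reacting atoms. The reaction as drawn is `FC(F)(F)OC[C:1]#[CH:9].Cl[B:6](Cl)[Cl:2]>>FC(F)(F)OC/[C:1](=[CH:9]/[B:6](Cl)Cl)[Cl:2]`. C9 is the end of the triple bond and carries one hydrogen. C1, its partner in that triple bond, carries a methylene group, and that methylene bears the trifluoromethoxy group. B6 carries three chlorines, and Cl2 is the one that moves. C9-B6 forms, C1-Cl2 forms and B6-Cl2 breaks.

As drawn, from left to right, this step is a haloboration of an alkyne, boron and the halogen adding to one side over four centres.

The forecaster pictured one concerted motion with the alkyne pi electrons passing into the empty orbital on B6 as Cl2 began bonding to C1. The forecaster reasoned that the trifluoromethoxy group would weaken the donor power of the alkyne by induction and slightly destabilise the positive character building at C1. It reasoned that the barrier should therefore stand somewhat above that of a plain alkyl alkyne. It also reasoned that the strong Lewis acidity of boron trichloride and the concerted path would hold that rise in check. The forecaster reasoned that trading one alkyne pi bond and one boron-chlorine bond for a carbon-chlorine bond and a carbon-boron bond would make the step clearly downhill. It expected the new double bond to add some conjugative stabilisation through the empty boron orbital.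

How high is the saddle point, then? Barriers are counted from the separated molecules; unless something else is named they are given in electronic energy, in the gas phase, at ωB97M-V/def2-TZVP//B3LYP-D3(BJ)/def2-SVP. The calculation gives a barrier of 17.9 kcal/mol in electronic energy above the separated molecules at ωB97M-V/def2-TZVP//B3LYP-D3(BJ)/def2-SVP in the gas phase. The blind forecast of 12.0 kcal/mol for the barrier in electronic energy above the separated molecules at ωB97M-V/def2-TZVP//B3LYP-D3(BJ)/def2-SVP in the gas phase lies 5.9 kcal/mol under the calculated value.

But is that bare electronic figure the one to quote? Adding zero-point energy yields a barrier of 18.3 kcal/mol in electronic energy with zero-point energy above the separated molecules at ωB97M-V/def2-TZVP//B3LYP-D3(BJ)/def2-SVP in the gas phase. The enthalpy of activation is the enthalpy difference between the saddle point and the separated molecules, with zero-point energy, thermal energy and the pressure-volume term included. For this step the calculation has a barrier of 18.0 kcal/mol in enthalpy above the separated molecules at ωB97M-V/def2-TZVP//B3LYP-D3(BJ)/def2-SVP in the gas phase.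

What happens once free energy is asked for? The harmonic treatment brings a barrier of 29.8 kcal/mol in free energy (harmonic, 1 atm) above the separated molecules at ωB97M-V/def2-TZVP//B3LYP-D3(BJ)/def2-SVP in the gas phase. The treatment of low modes after Grimme brings a barrier of 30.9 kcal/mol in free energy (low modes after Grimme, 1 atm) above the separated molecules at ωB97M-V/def2-TZVP//B3LYP-D3(BJ)/def2-SVP in the gas phase.

Does the standard state matter as well? The harmonic treatment now stands at a barrier of 27.9 kcal/mol in free energy (harmonic, 1 M) above the separated molecules at ωB97M-V/def2-TZVP//B3LYP-D3(BJ)/def2-SVP in the gas phase. The low-mode treatment stands at a barrier of 29.0 kcal/mol in free energy (low modes after Grimme, 1 M) above the separated molecules at ωB97M-V/def2-TZVP//B3LYP-D3(BJ)/def2-SVP in the gas phase.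

What if the geometries stay and the method changes? The barrier in electronic energy above the separated molecules in the gas phase, always with the saddle point and the minima on both sides as optimised at B3LYP-D3(BJ)/def2-SVP, comes to 13.9 kcal/mol at B3LYP-D3(BJ)/def2-SVP, 17.5 kcal/mol at B3LYP-D3(BJ)/def2-TZVP, 18.6 kcal/mol at ωB97X-D/6-311+G(d,p), 16.4 kcal/mol at ωB97X-D/def2-SVP and 17.9 kcal/mol at ωB97M-V/def2-TZVP. Start with the same functional: going from B3LYP-D3(BJ)/def2-SVP to B3LYP-D3(BJ)/def2-TZVP//B3LYP-D3(BJ)/def2-SVP, in electronic energy in the gas phase, raises the barrier, counted from the separated molecules, by 3.6 kcal/mol. A change of functional alone is the next case: going from B3LYP-D3(BJ)/def2-SVP to ωB97X-D/def2-SVP//B3LYP-D3(BJ)/def2-SVP, in electronic energy in the gas phase, raises the barrier, counted from the separated molecules, by 2.5 kcal/mol. Finally, going from B3LYP-D3(BJ)/def2-SVP to ωB97X-D/6-311+G(d,p)//B3LYP-D3(BJ)/def2-SVP, in electronic energy in the gas phase, raises the barrier, counted from the separated molecules, by 4.7 kcal/mol.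

What does a surrounding medium do to the height? Going from the gas phase to a conductor-like polarizable continuum model of toluene at B3LYP-D3(BJ)/def2-SVP, in electronic energy, lowers the barrier, counted from the separated molecules, by 1.5 kcal/mol. Next, going from the gas phase to the SMD (solvation model based on density) continuum model of toluene at B3LYP-D3(BJ)/def2-SVP, in electronic energy, lowers the barrier, counted from the separated molecules, by 1.6 kcal/mol. Then going from the gas phase to a conductor-like polarizable continuum model of acetonitrile at B3LYP-D3(BJ)/def2-SVP, in electronic energy, lowers the barrier, counted from the separated molecules, by 2.9 kcal/mol. Last, going from the gas phase to the SMD (solvation model based on density) continuum model of acetonitrile at B3LYP-D3(BJ)/def2-SVP, in electronic energy, lowers the barrier, counted from the separated molecules, by 3.4 kcal/mol.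

Where does the step lead? The calculation arrives at a reaction energy in electronic energy between the separate, relaxed molecules of the two sides at ωB97M-V/def2-TZVP//B3LYP-D3(BJ)/def2-SVP in the gas phase that comes to -21.7 kcal/mol. The blind forecast of -30.0 kcal/mol for the reaction energy in electronic energy between the separate, relaxed molecules of the two sides at ωB97M-V/def2-TZVP//B3LYP-D3(BJ)/def2-SVP in the gas phase lies 8.3 kcal/mol under the calculated value. The path itself ends with a reaction energy in electronic energy between the minima at the two ends of the path at ωB97M-V/def2-TZVP//B3LYP-D3(BJ)/def2-SVP in the gas phase that comes to -17.3 kcal/mol. The geometry's own level records a reaction energy in electronic energy between the minima at the two ends of the path at B3LYP-D3(BJ)/def2-SVP in the gas phase that comes to -18.8 kcal/mol.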